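On seeing `[H]/N=C(\C)CNC` beside `N#N`, the forecaster thought at once of how little dinitrogen would want to react. It reasoned that the product would give up a strong pi bond in exchange for a weak single bond between two nitrogens and a nitrogen-hydrogen bond of the diazene kind. The forecaster expected the product to lie high above the reactants for that reason.

What has to change? The drawn structures say it: `[H]/N=C(\C)C[NH:8]C.[N:5]#[N:9]>>[H]/N=C(\C)C[N:8](C)/[N:5]=[N:9]\[H]`. N8-H8 breaks, while N8-N5 forms and N9-H8 forms. The product is the single molecule `[H]/[N:9]=[N:5]\[N:8](C)C/C(C)=N/[H]`. At the transition state the reacting atoms N8, H8, N9 and N5 make up a ring of four atoms.

How high would the barrier be? The forecaster reasoned that the way back, loss of dinitrogen with the hydrogen shifting over, would need the same four-centre arrangement and should carry a cost of its own. It expected the forward barrier to be that cost set on top of the energy of reaction. The forecaster judged that the imine group, one carbon removed from N8, would change little, and that the methyl group on N8 should help only marginally.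

What would the transition state look like? The forecaster argued that a step so costly in energy should have a late, product-like transition state. It expected N8-N5 to be largely formed there. It pictured H8 pulled away from N8, and it expected H8 to sit somewhat closer to N9.

Bond orders (Wiberg, IAO basis) and IAO charges are ours, at B3LYP-D3(BJ)/def2-SVP on the geometries of the RGD1 data set. The saddle point and the energies are that set's own: electronic energies at B3LYP-D3/TZVP in the gas phase, each side as the set optimised it, each molecule on its own. The set assigned the saddle point to this reaction with a trained classifier, and it reports no path followed from it at a DFT level.

Where do the heavy atoms stand? The optimised saddle point has an N8-N5 distance of 1.98 Å at the transition state. On this nitrogen-nitrogen contact, the forecast of 1.55 Å for N8-N5 was 0.43 Å too short.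

Where is the hydrogen? It is found with an N8-H8 distance of 1.61 Å and an N9-H8 distance of 1.17 Å. For the breaking bond, the forecast of 1.38 Å for N8-H8 was 0.23 Å too short.

How far has each bond come? In terms of bond order, N8-H8 has made 67% of its change in bond order, and N9-H8 has made 66% of its change in bond order. Next to these, N8-N5 has made 51% of its change in bond order. The dinitrogen unit itself shows an N5-N9 bond order of 2.35. On average the three forming and breaking bonds stand at 61% of their change in bond order. The blind forecast that the transition state would be late holds: the transition state is late.

What does the step cost? The calculation finds a 57.7 kcal/mol reaction energy. The way back meets a reverse barrier of 33.6 kcal/mol above the product. The forward direction comes out with a barrier of 91.3 kcal/mol above the separate reactants. The blind forecast of 78.0 kcal/mol for the barrier was 13.3 kcal/mol too low.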